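`C[C@H:7]1[CH2:4][C:5](c2ccc(C(F)(F)F)cc2)=[N:8]1`

One bond has to break: C4-C7, the ring bond between the methylene carbon C4 and C7, the carbon that carries the methyl group. Three further bonds change order: C4-C5 rises to a double bond, N8-C7 rises to a double bond, and C5-N8 drops to a single bond. No new bond appears between atoms that were unconnected. The starting molecule, `C[C@H]1CC(c2ccc(C(F)(F)F)cc2)=N1`, is a ring of four atoms, and the product is an open chain. Written with its atom labels, the change is `C[C@H:7]1[CH2:4][C:5](c2ccc(C(F)(F)F)cc2)=[N:8]1>>C/[CH:7]=[N:8]/[C:5](c1ccc(C(F)(F)F)cc1)=[CH2:4]`.

What else can be read off the drawing? C4 ends as a methylene end on C5. N8 stands between C5 and C7 in the chain. The phenyl ring with its trifluoromethyl group stays on C5, and the methyl group stays on C7. C7 is a stereocentre in the drawn reactant, and that stereocentre is gone in the product.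

The same bonds change on both paths. What separates the paths, then, is the name of the product. One path ends at the E-imine, `[CH2:4]=[C:5](/[N:8]=[CH:7]/C)c1ccc(C(F)(F)F)cc1`, and the other at the Z-imine, `[CH2:4]=[C:5](/[N:8]=[CH:7]\C)c1ccc(C(F)(F)F)cc1`. As drawn, the methyl group on C7 and the carbon C5 on N8 stand on opposite sides of N8-C7 in the E-imine and on the same side in the Z-imine.

That difference is all the drawing offers, and a drawing carries no energies. What has to be known? How high is each transition state above the shared reactant? Where along its path does each one stand? Do the atoms of the breaking bond carry different charges on the two paths? And how do the two products lie against the reactant?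

A height needs its terms set first: what follows is electronic energy at ωB97M-V/def2-TZVP on geometries from B3LYP-D3(BJ)/def2-SVP in the gas phase wherever nothing else is named, with each barrier counted from the reactant at its lowest located minimum. The two paths begin at the same structure, and the first thing to ask for is the height of each saddle point. From the E-imine path to the Z-imine path the barrier in electronic energy above the reactant at its lowest located minimum at ωB97M-V/def2-TZVP//B3LYP-D3(BJ)/def2-SVP in the gas phase goes up by 6.8 kcal/mol, from 34.8 kcal/mol to 41.6 kcal/mol. What does that gap mean for the fork? The E-imine path is favoured over the Z-imine path, of the paths computed.

A verdict on heights still leaves the transition states themselves to be looked at. Their description needs terms of its own: bond orders are Wiberg bond orders in the IAO basis and charges are IAO charges, at B3LYP-D3(BJ)/def2-SVP. Where along the path do the two saddle points stand? The transition state is central in both paths. And the two ends of the breaking bond, C4 and C7: do their charges tell the paths apart? The two paths are about the same in the charge on C4 and the charge on C7, all at the transition state.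

The ends of the two paths are the next thing to check. How do the relaxed products compare? The reaction energy in electronic energy between the separate, relaxed molecules of the two sides at ωB97M-V/def2-TZVP//B3LYP-D3(BJ)/def2-SVP in the gas phase on the E-imine path, -1.1 kcal/mol, is lower than that on the Z-imine path, 1.2 kcal/mol.

One question remains for a careful reader: how far does the gap between the barriers hang on the method behind the energies? The geometries come with energies of their own, and these can be set beside the barriers given earlier. The barrier in electronic energy above the reactant at its lowest located minimum at B3LYP-D3(BJ)/def2-SVP in the gas phase on the Z-imine path, 38.1 kcal/mol, is higher than that on the E-imine path, 32.0 kcal/mol.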